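Question: which bonds have to be made and broken between the named atoms in `[BH3-:1][NH3+:8].C[Si](C)(C)OC[CH:4]=[O:7]>>[BH2:1][NH2:8].C[Si](C)(C)OC[CH2:4][OH:7]`, and what stands on each side?

The step drawn here, read from left to right, is a transfer of two hydrogens from an amine borane to a carbonyl group.

H8-O7 and H1-C4 are the new bonds on the product side; H8-N8 and B1-H1 are gone. H1 passes from B1 to C4, and H8 passes from N8 to O7. On the reactant side, the amine borane `[BH3-:1][NH3+:8]` has boron B1 joined to nitrogen N8, with three hydrogens on each atom, H1 among those on B1 and H8 among those on N8. B1 carries a formal negative charge and N8 a formal positive charge. The other reactant, `C[Si](C)(C)OC[CH:4]=[O:7]`, is an aldehyde: C4 bears one hydrogen of its own, a double bond to O7, and a methylene group whose oxygen is linked to a silicon atom with three methyl groups. On the product side, `[BH2:1][NH2:8]` has B1 joined to N8, with two hydrogens on each atom and no formal charges. C4-O7 drops to a single bond. The other product, `C[Si](C)(C)OC[CH2:4][OH:7]`, is an alcohol: C4 bears two hydrogens, the former H1 being one of them, and O7 bears the former H8 as a hydroxyl group.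

The comparison is of electronic energies in the gas phase; reaction energies are differences between the separate, relaxed molecules of the two sides; the geometries come from B3LYP-D3(BJ)/def2-SVP and stay the same at both levels. The reaction energy of this step is -27.3 kcal/mol at M06-2X/def2-TZVP, -25.0 kcal/mol at ωB97M-V/def2-TZVP: a shift of +2.3 kcal/mol. Over 296 counted steps of this class, the shift has a median of +2.3 kcal/mol, eight of ten from +2.0 kcal/mol to +2.7 kcal/mol; among those counted, this step lies inside that span. For a further step in this class, the reaction energy at ωB97M-V/def2-TZVP is estimated as the one at M06-2X/def2-TZVP plus 2.3 kcal/mol, usually to within 0.4 kcal/mol, that span's farthest reach from its median; the margin tells how well the one level can stand in for the other in this class, not how accurate either is. On this step -27.3 kcal/mol plus 2.3 kcal/mol gives -25.0 kcal/mol, which is the value computed at ωB97M-V/def2-TZVP to the tenth.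

How often such an estimate holds was counted on some computed cases of the class; for further cases it may hold less often.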